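What barrier does the step `CC(c1nc(N2CCC(CC2)Oc2cc(N3c4c(CC3)c[c:1](N(C(=O)C)C)[cH:9][cH:7]4)ncn2)on1)C.[CH3:6]>>c1(nc(on1)N1CCC(Oc2cc(ncn2)N2CCC3C=[C:1](N(C)C(=O)C)[C@H:9]([CH3:6])[CH:7]C2=3)CC1)C(C)C` have, and what C9-C6 distance does its transition state show? The forecaster could see the structures and the bonds that change, but it could see no number of the calculation. The drawing shows an addition of a small carbon radical to a ring carbon of a six-membered aromatic ring.

The forecaster reasoned that the new carbon-carbon sigma bond would pay for what the ring would give up, so the addition should have an early transition state. The forecaster reasoned that the odd electron of the adduct would spread over C7, C1 and the ring-fusion carbon bearing the methylene group. It expected the indoline nitrogen to give the radical little direct help from a position of almost no spin density. It expected the amide nitrogen on C1 to offer slight stabilisation through its lone pair. The forecaster thought that the twist of this group and the pull of its carbonyl would limit that gain. It reasoned that the group would also exact a small penalty next to C9, and it judged that the two effects would roughly cancel. The ring should therefore behave much like a simple arene toward a methyl radical. The forecaster reasoned that dispersion attraction from the large substrate should bring the barrier down slightly. It expected the C9-C6 distance at the transition state to be typical of an early radical addition to an aromatic ring.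

For the energies, gas-phase electronic energy is meant, counted from the separate molecules. Geometries and energies were taken from OrbMol v2 (a neural network potential). This step has a barrier of 7.2 kcal/mol. The blind forecast of 7.5 kcal/mol for the barrier turned out 0.3 kcal/mol too high. The step comes with a -19.2 kcal/mol reaction energy, between the separate, relaxed molecules of the two sides. The barrier belongs to one starting conformer.

Now to the bonds around C9. The two ring bonds at C9 show C9-C7 at 1.39 Å at the reactant end of the path and a C1-C9 distance of 1.39 Å at the start of the path. Those two bonds then show C9-C7 at 1.42 Å at the saddle and a C1-C9 distance of 1.42 Å in the transition structure. Next come a C9-C7 distance of 1.50 Å at the product end of the path and a C1-C9 distance of 1.51 Å at the path's end. The new bond C9-C6 shows a C9-C6 separation of 1.54 Å at the product end of the path. The distance in question comes to a C9-C6 distance of 2.18 Å at the saddle. The forecast of 2.28 Å for C9-C6 came out 0.10 Å too long. The potential was fitted to ωB97M-V in def2-TZVPD. One shift fitted to DFT on like steps raised the energy of the separated reactants by four tenths of a kcal/mol.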